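`c1ccc2c(c1)n(-c1ccc(OC)cc1)c(S[C@@H:4](C)[C:7](=[O:3])[NH:2][c:5]1c(Cl)cc(c(C)[n:1]1)Cl)n2`

The carbonyl oxygen O3 and the methine carbon C4 sit on C7, while H2 and the pyridine carbon C5 sit on N2, in the amide drawn here: `c1ccc2c(c1)n(-c1ccc(OC)cc1)c(S[C@@H:4](C)[C:7](=[O:3])[NH:2][c:5]1c(Cl)cc(c(C)[n:1]1)Cl)n2`. No bond forms or breaks: this is a turn around the carbon-nitrogen bond of an N-aryl amide. C4 bears a methyl group and a sulfur atom. That sulfur leads to the carbon between the two nitrogens of a benzimidazole, and one of those nitrogens carries a methoxyphenyl ring. C5 belongs to a pyridine ring, where it is bonded to the ring nitrogen N1 and to a carbon bearing chlorine. A second chlorine sits further round the ring, and a methyl group sits on the carbon beside N1. OrbMol v2 (a neural network potential) provided both geometries and energies. The drawing gives the connections and leaves the motion open. Which group lies on the side of O3 when the turn begins, and which when it ends? How far does C7-N2 stretch on the way up? Do the three bonds at N2 stay in one plane at the top? Does the pyridine ring stay put while the amide turns? What does the crossing cost, and do the two ends differ in energy? The potential mimics ωB97M-V/def2-TZVPD. Three points along the path carry the description. H2 and C5 trade places: H2 is on the side of O3 at the outset, C5 at the finish. At the top H2 and C5 straddle the carbonyl plane and lean toward O3. Two torsions follow this exchange. At the outset the torsion O3-C7-N2-H2 is about 20°, at the top 81°, at the finish about 165°. The dihedral angle O3-C7-N2-C5 passes from about -165° at the outset to -67° at the top and to about 10° at the finish. The turning bond comes next, followed by its neighbours on the carbonyl carbon. C7-N2 passes from 1.39 Å at the outset to 1.44 Å at the top and to 1.38 Å at the finish. C7-O3 is 1.21 Å at the outset, 1.19 Å at the top and 1.20 Å at the finish. At the outset C7-C4 is 1.53 Å, at the top 1.52 Å, at the finish 1.54 Å. The nitrogen centre carries the next answer. At the top the total of the bond angles around N2 comes to about 350°; it is 360° at the outset and 354° at the finish. The pyridine ring takes part too. N2-C5 turns as well on the way. The twist about N2-C5 (zero when flat) goes from about 35° at the outset to about 25° at the top and to about 50° at the finish. Energies come last. Energies are gas-phase electronic energy, counted from the starting form. The path crosses a saddle point 9.7 kcal/mol above the start. A single starting conformer lies behind the barrier. End minus start comes to 0.8 kcal/mol, and the two count as level. Only one of the two paths over the top was followed.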